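Student: If I quote a barrier for this fragmentation, how does the number depend on the level I name with it?

Start with the bonds. In `C[CH:3]([NH2:1])[C:2](C)(N)[CH:5]=O` the amino nitrogen N1 stands on C3, and the neighbouring carbon C2 carries the formyl carbon C5. The products are `C/[CH:3]=[C:2](/C)N` and `O=[CH:5][NH2:1]`. To get there, C3-N1 breaks, C2-C5 breaks, and N1-C5 forms, so that the amino group and the formyl group leave as one molecule. What remains of the chain keeps C2 and C3, and C2-C3 rises to a double bond. At the saddle point the reacting atoms N1, C3, C2 and C5 form a ring of four atoms.

Now the bookkeeping. The saddle point and the minima on both sides of it were optimised once, and each further level is a single point on those structures. For everything below, the level is B3LYP-D3(BJ)/def2-SVP in the gas phase and the energies are given in electronic energy, unless something else is named; a barrier is counted from the minimum at the reactant end of the path.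

That leaves several questions. What does the dispersion term do to the climb? What does each of the two triple-zeta levels do to it? How high is the climb at each level? And how does the energy of the whole step come out?

The dispersion term comes first: at B3LYP-D3(BJ)/def2-SVP, in electronic energy, the D3(BJ) dispersion term moves the barrier, counted from the minimum at the reactant end of the path, by 0.4 kcal/mol, which counts as about the same. Next the change of level: set against B3LYP-D3(BJ)/def2-SVP, M06-2X/def2-TZVP//B3LYP-D3(BJ)/def2-SVP raises the barrier, counted from the minimum at the reactant end of the path, by 5.3 kcal/mol, both in electronic energy in the gas phase. For the remaining level, set against B3LYP-D3(BJ)/def2-SVP, ωB97M-V/def2-TZVP//B3LYP-D3(BJ)/def2-SVP raises the barrier, counted from the minimum at the reactant end of the path, by 4.8 kcal/mol, both in electronic energy in the gas phase.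

With the shifts told, here are the barriers themselves, in the same order of levels. At the geometry's own level the calculation finds a 53.8 kcal/mol barrier in electronic energy above the minimum at the reactant end of the path at B3LYP-D3(BJ)/def2-SVP in the gas phase. Leaving the dispersion term out gives a 53.4 kcal/mol barrier in electronic energy above the minimum at the reactant end of the path at B3LYP/def2-SVP//B3LYP-D3(BJ)/def2-SVP in the gas phase. Then comes a 59.1 kcal/mol barrier in electronic energy above the minimum at the reactant end of the path at M06-2X/def2-TZVP//B3LYP-D3(BJ)/def2-SVP in the gas phase. The list of barriers closes with a 58.5 kcal/mol barrier in electronic energy above the minimum at the reactant end of the path at ωB97M-V/def2-TZVP//B3LYP-D3(BJ)/def2-SVP in the gas phase.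

The energy of the step, from one end of the path to the other, goes through the same four levels. The optimised minima yield a -6.8 kcal/mol reaction energy in electronic energy between the minima at the two ends of the path at B3LYP-D3(BJ)/def2-SVP in the gas phase. The single point that omits the dispersion term has a -8.8 kcal/mol reaction energy in electronic energy between the minima at the two ends of the path at B3LYP/def2-SVP//B3LYP-D3(BJ)/def2-SVP in the gas phase. The third value is a -3.8 kcal/mol reaction energy in electronic energy between the minima at the two ends of the path at M06-2X/def2-TZVP//B3LYP-D3(BJ)/def2-SVP in the gas phase. The fourth is a -2.6 kcal/mol reaction energy in electronic energy between the minima at the two ends of the path at ωB97M-V/def2-TZVP//B3LYP-D3(BJ)/def2-SVP in the gas phase.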